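Two bonds have to be made in `c1ccc([N+:6](=[CH2:4])[O-:7])cc1.Fc1cc(F)cc([C:2]#[CH:8])c1>>Fc1cc(F)cc([C:2]2=[CH:8][CH2:4][N:6](c3ccccc3)[O:7]2)c1`: C4-C8 and O7-C2. Nothing drawn on the left breaks outright, yet two drawn bonds change: C4-N6 drops to a single bond, and C8-C2, a triple bond on the left, drops to a double bond.

Two molecules stand on the left. In the nitrone `[CH2:4]=[N+:6]([O-:7])c1ccccc1`, C4 is the methylene carbon, joined by a double bond to N6; N6 bears the formal positive charge, the phenyl ring and O7, and O7 bears the formal negative charge. In the alkyne `[CH:8]#[C:2]c1cc(F)cc(F)c1`, C8 is the terminal carbon with its hydrogen, and C2 is the inner carbon, which carries the ring with its two fluorine atoms. The product `Fc1cc(F)cc([C:2]2=[CH:8][CH2:4][N:6](c3ccccc3)[O:7]2)c1` holds C2, C8, C4, N6 and O7 in a ring of five atoms, with O7 bound to C2 and C4 bound to C8. The step drawn here, read from left to right, is a 1,3-dipolar cycloaddition of a nitrone to an alkyne.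

What is open is the course of the two new bonds along the path. It can be followed through the atom pairs C4 with C8 and O7 with C2. By bond order is meant the Wiberg bond order in the IAO basis, by charge the IAO charge. For the heights along the path, the level is B3LYP-D3(BJ)/def2-SVP in the gas phase, the energies are given in electronic energy and a barrier is counted from the complex of the two partners, unless something else is named.

Take those two atom pairs at a point on the way to the saddle. 26% into the stretch of the path in which the bonds change, the electronic energy at B3LYP-D3(BJ)/def2-SVP in the gas phase stands at 12.4 kcal/mol above the complex of the two partners; C4-C8 is 2.28 Å long (bond order 0.24), O7-C2 is 2.40 Å long (0.14).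

Where does the transition state lie? The transition state comes at 34% of the stretch of the path in which the bonds change. At that structure the reacting atoms form a ring of five atoms.

And how high does it stand? The calculation gives a barrier of 13.2 kcal/mol in electronic energy above the complex of the two partners at B3LYP-D3(BJ)/def2-SVP in the gas phase. Beside it stands a barrier of 16.2 kcal/mol in electronic energy above the complex of the two partners at ωB97M-V/def2-TZVP//B3LYP-D3(BJ)/def2-SVP in the gas phase.

How far have C4-C8 and O7-C2 come at the transition state? At the transition state the two forming bonds stand, on average, at 27% of their change in bond order; under 40% counts as early and over 60% as late, so it is early; the per cent of the stretch measures something else, the place on the way.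

C4 is bound to C8 in one new bond, O7 to C2 in the other. Do the two change together or one after the other? Along the path O7-C2 lags behind C4-C8. Put as places on the path, C4-C8 has made half of its change by 42% of the stretch of the path in which the bonds change, and O7-C2 has made half of its change by 66% of that stretch. The path runs in one stage.

Back to the atom pairs C4 with C8 and O7 with C2, at a point beyond the transition state. 74% into the stretch of the path in which the bonds change, the electronic energy at B3LYP-D3(BJ)/def2-SVP in the gas phase stands at 9.9 kcal/mol below the complex of the two partners; C4-C8 is 1.58 Å long (bond order 0.93), O7-C2 is 1.89 Å long (0.62). The point at 74% of that stretch is not the path's end: its energy stands 35.8 kcal/mol above the minimum at the product end of the path. The whole step comes to a reaction energy of -45.7 kcal/mol in electronic energy between the minima at the two ends of the path at B3LYP-D3(BJ)/def2-SVP in the gas phase.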